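`N(S(=O)(c1cc(F)c([O:7][c:3]2cc([n:8][n:2]2-[c:4]2[cH:5]ccc[c:6]2F)C(F)(F)F)cc1)=O)c1sncn1` is molecule A. Starting at its thiadiazole ring, the walk passes through the sulfonamide nitrogen and sulfur into a fluorinated benzene ring, crosses the ether oxygen O7 to C3 of a pyrazole ring that carries a trifluoromethyl group, and arrives at N2-C4, where a pyrazole nitrogen meets a second fluorinated benzene ring. The step, each time, is the passage of two linked aromatic rings through one plane. Each drawing below carries its own such bond. Behind both geometries and energies stands the neural network potential OrbMol v2. Of the four atoms beside the axis of molecule A, C6 bears a fluorine, C5 bears a hydrogen, C3 bears an ether oxygen and N8 is bare. In the flat form of molecule A C3 lines up with C5, and N8 with C6.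

`C([O:17][c:11]1[c:10](-[n:12]2[c:13](c(cc([c:15]2[CH:16]=C(C)C)C(N2CCN[C@H](C)C2)=O)-c2nc(-c3ccc(C(F)(F)F)cc3)cs2)=O)[cH:14]c(Cl)cc1)C` is molecule B. Starting at the methylpiperazine, the walk follows the amide carbonyl onto a pyridone ring, which also holds a thiazole with a trifluoromethylphenyl group, and a methylpropenyl group through C16. Within that ring it reaches N12, and N12-C10 joins it to a benzene ring with a chlorine and the ethoxy group at O17. Around N12-C10 of molecule B, C15 bears an alkene or imine carbon, C13 bears a carbonyl oxygen, C11 bears an ether oxygen and C14 bears a hydrogen. Going through the plane brings C15 of molecule B past C14 and C13 past C11.

`c1cc[c:18]([c:24]([c:21]1[O:23]CC)-[c:20]1[c:25]2c(nc(o2)Nc2cc(c(c(OC)c2)OC)OC)cc[cH:22]1)F` is molecule C. Starting at the trimethoxyphenyl ring, the walk follows an amino nitrogen onto the oxazole part of a benzoxazole, moves through C25 into its benzene part, and reaches C20, where C24-C20 joins a benzene ring with a fluorine and the ethoxy group at O23. Around C24-C20 of molecule C, C21 bears an ether oxygen, C18 bears a fluorine, C25 belongs to a fused ring and C22 bears a hydrogen. In the flat form of molecule C C21 lines up with C22, and C18 with C25.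

How do the barriers of these rotations rank? Counting starts at the starting form, in gas-phase electronic energy. The calculation gives a 6.3 kcal/mol barrier for molecule A. One starting conformer of each molecule was followed. The angle between the two ring planes of molecule A reads 0° at the top of the barrier, against about 65° in the starting form and about 70° in the final form. At the top of the barrier, where C3 of molecule A meets C5, O7···H5 is down to 2.09 Å. The end minus the start of molecule A comes to 0.5 kcal/mol, and the two count as level.

The second rotation carries a barrier of 30.5 kcal/mol for molecule B. The angle between the two ring planes of molecule B goes from about 85° in the starting form to 8° at the top of the barrier and to about 70° in the final form. O17-C11 of molecule B turns as well on the way. Where C15 of molecule B passes C14, C16···H14 closes to 2.32 Å at the top of the barrier. The end of molecule B lies at 0.2 kcal/mol against the start, which counts as level. The potential was fitted to ωB97M-V in def2-TZVPD.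

The third drawing presents a barrier of 14.7 kcal/mol for molecule C. The angle between the two ring planes of molecule C moves from about 55° through 0° at the top of the barrier to about 55°. On the edge where C21 of molecule C faces C22, the closest contact at the top of the barrier is O23···H22 at 1.90 Å. The end minus the start of molecule C comes to 0.0 kcal/mol, and the two count as level. Each molecule has a single located transition state here, and others may exist.

Set side by side, these values answer the question. The barriers rise in the order molecule A, molecule C, molecule B. One caution belongs with that ranking. These are different molecules, so a gap in barrier need not come from the axis alone.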